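The reaction as drawn is `C/[N:2]=[N+:4](\C)[N-:6]C1CC1.C1C[CH:8]=[CH:9]O1>>C[N:2]1[N:4](C)[N:6](C2CC2)[C@@H:8]2CCO[C@H:9]12`. As drawn, from left to right, this step is a 1,3-dipolar cycloaddition of an azimine to an alkene. Two bonds have to be made: N2-C9 and N6-C8. Nothing breaks in the drawing. N2-N4 drops to a single bond, and C9-C8 drops to a single bond. The azimine is an open chain of three nitrogens, N2, N4 and N6. N2 carries a methyl group and is double-bonded to N4. N4 carries a methyl group as well, along with the formal positive charge. N6, at the other end of the chain, carries the formal negative charge and a cyclopropyl group. The alkene partner is dihydrofuran, a five-membered ring with one oxygen in it and its double bond between C8 and C9. C9 is bonded to the ring oxygen and one hydrogen. C8 is bonded to a ring methylene group and one hydrogen. In the product both formal charges are gone, and N2, N4, N6, C8 and C9 make a new five-membered ring, which shares C8 and C9 with the oxygen ring. C9 now carries both the ring oxygen and N2. The level is B3LYP-D3(BJ)/def2-SVP throughout, and the kind of energy is electronic; the geometries are those optimised in the gas phase, and a solvent model enters by single-point energies on them; the zero of every barrier is the separated molecules. For this step a barrier of 12.6 kcal/mol in the gas phase stands beside one of 16.2 kcal/mol in a conductor-like polarizable continuum model of acetonitrile: the change of medium shifts the barrier by +3.6 kcal/mol. Taking the 203 counted steps of the class together, the same change of medium shifts the barrier by +4.1 kcal/mol in the median, and by +1.7 kcal/mol to +6.3 kcal/mol in eight of ten; this step is one of the counted; it lies within that span. When a further step of the class is taken up, its barrier in the gas phase plus 4.1 kcal/mol stands for the one in the conductor-like model of acetonitrile, in most cases within 2.4 kcal/mol, the span's greatest distance from the median; that margin is on the change of medium alone; the margin of this class is larger than half of its median shift (2.4 kcal/mol against 4.1 kcal/mol): in eight of ten counted steps the barrier shifts the same way, by +1.7 kcal/mol at one end and +6.3 kcal/mol at the other. Taking this step as the case, 12.6 kcal/mol plus 4.1 kcal/mol is 16.7 kcal/mol, beside 16.2 kcal/mol computed in the conductor-like model of acetonitrile, so that 0.5 kcal/mol lies between the two, inside the margin; with nothing added the gap would be 3.6 kcal/mol.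

How often such an estimate holds was counted on some computed cases of the class; for further cases it may hold less often.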